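Which bonds change in this boryl shift, and how much allowance does its barrier need? Let us read the groups off the drawing, `C[B:8](C)[C@@H:4]1[CH:3]=[CH:5][CH:2]=[C:1]1c1ccccc1>>C[B:8](C)[C@H:3]1[CH:4]=[C:1](c2ccccc2)[CH:2]=[CH:5]1`. On the left, C4 is the saturated ring carbon: it bears a hydrogen and the boron atom B8, and B8 bears two methyl groups. C1, a ring neighbour of C4, bears a phenyl group. C3 is the other ring neighbour of C4. C3, C5 and C2 each bear a hydrogen. The step drawn here, read from left to right, is a [1,5]-sigmatropic shift of a boryl group around a cyclopentadiene ring. The reactant ring has five carbons, in the order C4, C3, C5, C2, C1 and back to C4. Its two double bonds are C3-C5 and C2-C1, joined through C5-C2. Boron stands on C4 on the left and on C3 on the right. B8-C3 forms and B8-C4 breaks. B8 is bonded to three carbons on each side of the arrow: two methyl carbons and one ring carbon. Around the ring, C4-C1 rises to a double bond and C5-C2 rises to a double bond, while C3-C5 drops to a single bond and C2-C1 drops to a single bond. The two methyl groups stay on boron, and the phenyl group stays on C1; none of the bonds of the phenyl ring changes. In the product, `C[B:8](C)[C@@H:3]1[CH:5]=[CH:2][C:1](c2ccccc2)=[CH:4]1`, the saturated ring carbon is C3, bearing a hydrogen and the dimethylboryl group, and C4 now stands between it and the phenyl-bearing C1. Both barriers are electronic energies in the gas phase, counted from the reactant at its lowest located minimum, on geometries from B3LYP-D3(BJ)/def2-SVP. Between B3LYP/def2-SVP and B3LYP-D3(BJ)/def2-SVP this step's barrier moves by +0.7 kcal/mol: from 3.9 kcal/mol to 4.6 kcal/mol. For that change the class's median is +0.1 kcal/mol over 46 steps computed alike; eight of ten lie between -0.9 kcal/mol and +0.8 kcal/mol; this step lies inside that span. A small median move, +0.1 kcal/mol: what counts on a next step of this class computed alike is the allowance, 1.0 kcal/mol around the barrier at B3LYP/def2-SVP with the median added: it held in eight of ten or more of these steps. On this step itself 3.9 kcal/mol with the median added gives 4.0 kcal/mol, 0.6 kcal/mol from the 4.6 kcal/mol at B3LYP-D3(BJ)/def2-SVP: within that allowance; without the median added the miss is 0.7 kcal/mol; this step is one of the 46 steps counted.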